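A: How can one saddle point have so many different barriers quoted for it?

B: Start with the drawings. One ketene, `CO[CH:7]=[C:6]=O`, has a methoxy group and a hydrogen on C7, and C6 next to it carries the ketene oxygen. The other, `BrC=[C:2]=[O:4]`, has O4 on C2, and the carbon next to C2 carries a bromine and a hydrogen. Between the two molecules, C7-C2 forms and C6-O4 forms. C7-C6 drops to a single bond, and C2-O4 drops to a single bond. The product, `CO[C@H]1C(=O)O/C1=C/Br`, holds a four-membered ring with one oxygen in it, and the carbon bearing the bromine stands outside that ring, doubly bonded to it.

As drawn, from left to right, this step is a [2+2] cycloaddition of two ketenes to a 4-alkylidene beta-lactone (the diketene type).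

How high is the saddle point above the two ketenes? And what becomes of that height when the kind of energy, the level and the medium change? Let us fix one convention to begin with. Unless something else is named, an energy here is an electronic energy at ωB97M-V/def2-TZVP on geometries from B3LYP-D3(BJ)/def2-SVP in the gas phase, and a barrier is counted from the separated molecules. The calculation assigns the step a 12.7 kcal/mol barrier in electronic energy above the separated molecules at ωB97M-V/def2-TZVP//B3LYP-D3(BJ)/def2-SVP in the gas phase.

Now change the kind of energy, one term at a time. With zero-point energy included, the step shows a 14.0 kcal/mol barrier in electronic energy with zero-point energy above the separated molecules at ωB97M-V/def2-TZVP//B3LYP-D3(BJ)/def2-SVP in the gas phase. Read as a shift, going from electronic energy to electronic energy with zero-point energy at B3LYP-D3(BJ)/def2-SVP in the gas phase raises the barrier, counted from the separated molecules, by 1.3 kcal/mol.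

The enthalpy of activation is the difference in enthalpy between the saddle point and the separated molecules, each enthalpy being the electronic energy plus zero-point energy, thermal energy and the pressure-volume term. For this step, the figure is a 13.4 kcal/mol barrier in enthalpy above the separated molecules at ωB97M-V/def2-TZVP//B3LYP-D3(BJ)/def2-SVP in the gas phase. As a shift, going from electronic energy to enthalpy at B3LYP-D3(BJ)/def2-SVP in the gas phase moves the barrier, counted from the separated molecules, by 0.7 kcal/mol, which counts as about the same.

Free energy comes next, and the step shows a 26.7 kcal/mol barrier in free energy (harmonic, 1 atm) above the separated molecules at ωB97M-V/def2-TZVP//B3LYP-D3(BJ)/def2-SVP in the gas phase. Read as a shift, going from electronic energy to free energy (harmonic, 1 atm) at B3LYP-D3(BJ)/def2-SVP in the gas phase raises the barrier, counted from the separated molecules, by 14.0 kcal/mol. Changing the treatment of the low modes leads to a 27.1 kcal/mol barrier in free energy (low modes after Grimme, 1 atm) above the separated molecules at ωB97M-V/def2-TZVP//B3LYP-D3(BJ)/def2-SVP in the gas phase. In the same terms, going from electronic energy to free energy (low modes after Grimme, 1 atm) at B3LYP-D3(BJ)/def2-SVP in the gas phase raises the barrier, counted from the separated molecules, by 14.3 kcal/mol.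

Then the standard state changes, and the step shows a 24.8 kcal/mol barrier in free energy (harmonic, 1 M) above the separated molecules at ωB97M-V/def2-TZVP//B3LYP-D3(BJ)/def2-SVP in the gas phase. Here, going from electronic energy to free energy (harmonic, 1 M) at B3LYP-D3(BJ)/def2-SVP in the gas phase raises the barrier, counted from the separated molecules, by 12.1 kcal/mol. The other treatment of the low modes brings a 25.2 kcal/mol barrier in free energy (low modes after Grimme, 1 M) above the separated molecules at ωB97M-V/def2-TZVP//B3LYP-D3(BJ)/def2-SVP in the gas phase. Beside it, going from electronic energy to free energy (low modes after Grimme, 1 M) at B3LYP-D3(BJ)/def2-SVP in the gas phase raises the barrier, counted from the separated molecules, by 12.5 kcal/mol.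

Now return to the bare electronic energy and vary the level, keeping the geometries. On the geometries optimised at B3LYP-D3(BJ)/def2-SVP, the saddle point's and those of the minima on both sides, the barrier in electronic energy above the separated molecules in the gas phase comes to 9.0 kcal/mol at B3LYP-D3(BJ)/def2-SVP, 7.8 kcal/mol at PBE0-D3(BJ)/def2-SVP, 9.1 kcal/mol at PBE0-D3(BJ)/def2-TZVP and 12.7 kcal/mol at ωB97M-V/def2-TZVP. Taken one at a time from the level of the geometries, going from B3LYP-D3(BJ)/def2-SVP to PBE0-D3(BJ)/def2-SVP//B3LYP-D3(BJ)/def2-SVP, in electronic energy in the gas phase, lowers the barrier, counted from the separated molecules, by 1.2 kcal/mol, and going from B3LYP-D3(BJ)/def2-SVP to PBE0-D3(BJ)/def2-TZVP//B3LYP-D3(BJ)/def2-SVP, in electronic energy in the gas phase, moves the barrier, counted from the separated molecules, by 0.1 kcal/mol, which counts as about the same.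

Last comes the medium, with two solvents and two continuum models for each. Going from the gas phase to a conductor-like polarizable continuum model of acetonitrile at B3LYP-D3(BJ)/def2-SVP, in electronic energy, moves the barrier, counted from the separated molecules, by 0.0 kcal/mol, which counts as about the same, and going from the gas phase to the SMD (solvation model based on density) continuum model of acetonitrile at B3LYP-D3(BJ)/def2-SVP, in electronic energy, moves the barrier, counted from the separated molecules, by 0.8 kcal/mol, which counts as about the same. Likewise, going from the gas phase to a conductor-like polarizable continuum model of toluene at B3LYP-D3(BJ)/def2-SVP, in electronic energy, moves the barrier, counted from the separated molecules, by 0.0 kcal/mol, which counts as about the same, and going from the gas phase to the SMD (solvation model based on density) continuum model of toluene at B3LYP-D3(BJ)/def2-SVP, in electronic energy, moves the barrier, counted from the separated molecules, by 0.2 kcal/mol, which counts as about the same.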